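Let us start with what sits on the reacting atoms of `COC(=O)[c:1]1nc[cH:7][n:2][n:3]1`. C1 carries the methyl ester group and stands between N3 and the ring nitrogen that bears no label. C7 carries a hydrogen and stands between N2 and the unlabelled ring carbon. N2 and N3 are bonded to each other, and neither has a substituent. In `[CH:9]#[C:6]C`, C6 carries the methyl group and C9, the terminal carbon, carries a hydrogen. Here is the whole step on the board: `COC(=O)[c:1]1nc[cH:7][n:2][n:3]1.C[C:6]#[CH:9]>>COC(=O)[c:1]1nc[cH:7][c:6](C)[cH:9]1.[N:2]#[N:3]`.

Reading across the arrow, C1-C9 forms and C7-C6 forms. C1-N3 breaks and N2-C7 breaks, and N2 and N3 leave as `N#N`. What stays behind is the six-membered ring of `COC(=O)[c:1]1[cH:9][c:6](C)[cH:7]cn1`, with the ester group still on C1 and the methyl group on C6.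

The step drawn here, read from left to right, is a Diels-Alder reaction of a triazine or pyridazine with an alkyne in which dinitrogen leaves in the same kinetic step. From the saddle point the path followed at this level leads down to the aromatic ring and dinitrogen and passes the bicyclic adduct's geometry without stopping at a minimum.

We have one set of geometries: the saddle point and the minima on both sides are optimised at B3LYP-D3(BJ)/def2-SVP, in the gas phase. Every other level here is a single point on those geometries. So we have two questions for the board. How high is this saddle point? And how far does that number differ from level to level?

Unless something else is named, barriers are counted from the separated molecules and given in electronic energy, in the gas phase, at B3LYP-D3(BJ)/def2-SVP. We begin at the geometry's own level, where the step has a barrier of 18.5 kcal/mol above the separated molecules, in electronic energy at B3LYP-D3(BJ)/def2-SVP in the gas phase. The first single point brings a barrier of 17.2 kcal/mol above the separated molecules, in electronic energy at B3LYP-D3(BJ)/6-31G(d)//B3LYP-D3(BJ)/def2-SVP in the gas phase. With the second single point we write down a barrier of 15.3 kcal/mol above the separated molecules, in electronic energy at PBE0-D3(BJ)/def2-SVP//B3LYP-D3(BJ)/def2-SVP in the gas phase. The third one gives a barrier of 22.3 kcal/mol above the separated molecules, in electronic energy at M06-2X/def2-TZVP//B3LYP-D3(BJ)/def2-SVP in the gas phase.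

Now the two ends of the step, with the ring and dinitrogen on one side and the two starting molecules on the other. The geometry's own level has a -103.7 kcal/mol reaction energy between the separate, relaxed molecules of the two sides, in electronic energy at B3LYP-D3(BJ)/def2-SVP in the gas phase. From the first single point we take a -104.3 kcal/mol reaction energy between the separate, relaxed molecules of the two sides, in electronic energy at B3LYP-D3(BJ)/6-31G(d)//B3LYP-D3(BJ)/def2-SVP in the gas phase. The second one brings a -105.3 kcal/mol reaction energy between the separate, relaxed molecules of the two sides, in electronic energy at PBE0-D3(BJ)/def2-SVP//B3LYP-D3(BJ)/def2-SVP in the gas phase. For the third we write a -104.5 kcal/mol reaction energy between the separate, relaxed molecules of the two sides, in electronic energy at M06-2X/def2-TZVP//B3LYP-D3(BJ)/def2-SVP in the gas phase.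

Back to the barrier, and now we set each single point against the geometry's own level, in the same order as before. For the first, going from B3LYP-D3(BJ)/def2-SVP to B3LYP-D3(BJ)/6-31G(d)//B3LYP-D3(BJ)/def2-SVP, in electronic energy in the gas phase, lowers the barrier, counted from the separated molecules, by 1.3 kcal/mol. For the second, going from B3LYP-D3(BJ)/def2-SVP to PBE0-D3(BJ)/def2-SVP//B3LYP-D3(BJ)/def2-SVP, in electronic energy in the gas phase, lowers the barrier, counted from the separated molecules, by 3.2 kcal/mol. For the third, going from B3LYP-D3(BJ)/def2-SVP to M06-2X/def2-TZVP//B3LYP-D3(BJ)/def2-SVP, in electronic energy in the gas phase, raises the barrier, counted from the separated molecules, by 3.8 kcal/mol.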